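`[CH:5]#[N+:9][NH-:7].CCO[C:4]#[CH:3]`

Two bonds have to be made in this step: C5-C4 forms and N7-C3 forms. No bond of the drawn structures is broken outright. The partners are `[CH:5]#[N+:9][NH-:7]`, a chain of three heavy atoms whose ends are C5 and N7 with N9 between them, and `CCO[C:4]#[CH:3]`, an alkyne that carries an ethoxy group on C4 and a hydrogen on C3. As drawn, N9 bears a formal positive charge and N7 a formal negative one. C5 joins the carbon that holds the ethoxy group, N7 joins the unsubstituted carbon, and so a ring closes. The product `CCO[c:4]1[cH:5][n:9][nH:7][cH:3]1` is a five-membered ring in which the ethoxy group stands on C4, between C5 and C3, and in which N7 keeps its hydrogen. The formal charges of the three-atom partner are gone in the product as drawn.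

This case is discussed for a narrow purpose. A barrier quoted for such a step is always a barrier at some named level, and the point of interest is how the number for this saddle point depends on that name. The saddle point and the minima on both sides were optimised once, and every other level enters as a single point on those structures. As to conventions, the level is B3LYP-D3(BJ)/def2-SVP in the gas phase and the energies are given in electronic energy, unless something else is named; a barrier is counted from the separated molecules.

Three questions are then open. How high is the barrier at the level of the geometries? What does each of the other three levels give for it? And what does each give for the energy of ring closure?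

For the barriers, on the geometries optimised at B3LYP-D3(BJ)/def2-SVP, the saddle point's and those of the minima on both sides, the barrier in electronic energy above the separated molecules in the gas phase comes to 7.3 kcal/mol at B3LYP-D3(BJ)/def2-SVP, 10.0 kcal/mol at B3LYP/6-31G(d), 7.9 kcal/mol at M06-2X/6-31G(d) and 9.9 kcal/mol at ωB97X-D/def2-SVP.

The reaction energies form a separate set. The level of the geometries yields a -112.8 kcal/mol reaction energy in electronic energy between the separate, relaxed molecules of the two sides at B3LYP-D3(BJ)/def2-SVP in the gas phase. The same quantity comes out as a -109.7 kcal/mol reaction energy in electronic energy between the separate, relaxed molecules of the two sides at B3LYP/6-31G(d)//B3LYP-D3(BJ)/def2-SVP in the gas phase. The third level in the series has a -119.1 kcal/mol reaction energy in electronic energy between the separate, relaxed molecules of the two sides at M06-2X/6-31G(d)//B3LYP-D3(BJ)/def2-SVP in the gas phase. The fourth entry is a -121.2 kcal/mol reaction energy in electronic energy between the separate, relaxed molecules of the two sides at ωB97X-D/def2-SVP//B3LYP-D3(BJ)/def2-SVP in the gas phase.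

What remains is the shift of the barrier against the level of the geometries, taken in the same order of levels. These shifts speak for this saddle point alone. To begin, going from B3LYP-D3(BJ)/def2-SVP to B3LYP/6-31G(d)//B3LYP-D3(BJ)/def2-SVP, in electronic energy in the gas phase, raises the barrier, counted from the separated molecules, by 2.7 kcal/mol. Next, going from B3LYP-D3(BJ)/def2-SVP to M06-2X/6-31G(d)//B3LYP-D3(BJ)/def2-SVP, in electronic energy in the gas phase, moves the barrier, counted from the separated molecules, by 0.6 kcal/mol, which counts as about the same. Finally, going from B3LYP-D3(BJ)/def2-SVP to ωB97X-D/def2-SVP//B3LYP-D3(BJ)/def2-SVP, in electronic energy in the gas phase, raises the barrier, counted from the separated molecules, by 2.6 kcal/mol. Outside that comparison, ωB97M-V/def2-TZVP, which benchmarks usually find more accurate, gives this step a reaction energy of -114.3 kcal/mol on the same geometries.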